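How high is the barrier of the step `COB(OC)/[CH:5]=[CH:1]/[CH:2]=[CH2:6].FC[CH:9]=[O:7]>>COB(OC)[C@@H:5]1[CH:1]=[CH:2][CH2:6][O:7][C@H:9]1CF` at each level of theory, and how far does each value stand from the value at the level of the geometry?

Two new bonds have to form, C5-C9 and C6-O7. C9-O7 drops to a single bond, and so do C5-C1 and C2-C6, while C1-C2 rises to a double bond. The boron group stays on C5 and the fluoromethyl group stays on C9. In the drawn product, C5, C1, C2, C6, O7 and C9 make a ring of six atoms. As drawn, from left to right, this step is a hetero-Diels-Alder reaction of a diene with a heterodienophile.

The saddle point and the minima on both sides were optimised at B3LYP-D3(BJ)/def2-SVP. At the saddle point the reacting atoms form a ring of six atoms, and the shape of the transition state is exo. Five further levels are single points on those structures. What barrier does each of them give for this step? What reaction energy does each give? How far does each barrier stand from the one at the level of the geometry?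

Now the energies, and unless something else is named, barriers are counted from the separated molecules and given in electronic energy, in the gas phase, at B3LYP-D3(BJ)/def2-SVP. The step starts from a barrier of 15.5 kcal/mol at B3LYP-D3(BJ)/def2-SVP in the gas phase, in electronic energy, above the separated molecules. The first single point on these structures yields a barrier of 16.7 kcal/mol at M06-2X/6-31G(d)//B3LYP-D3(BJ)/def2-SVP in the gas phase, in electronic energy, above the separated molecules. The second comes to a barrier of 22.2 kcal/mol at M06-2X/def2-TZVP//B3LYP-D3(BJ)/def2-SVP in the gas phase, in electronic energy, above the separated molecules. With the next functional in turn, the third single point yields a barrier of 19.4 kcal/mol at ωB97X-D/def2-SVP//B3LYP-D3(BJ)/def2-SVP in the gas phase, in electronic energy, above the separated molecules. The fourth comes to a barrier of 23.5 kcal/mol at ωB97X-D/6-311+G(d,p)//B3LYP-D3(BJ)/def2-SVP in the gas phase, in electronic energy, above the separated molecules. The fifth brings a barrier of 24.9 kcal/mol at ωB97X-D/def2-TZVP//B3LYP-D3(BJ)/def2-SVP in the gas phase, in electronic energy, above the separated molecules.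

Next, the energy of the whole change from the two reactants to the ring `COB(OC)[C@@H]1C=CCO[C@H]1CF`, in the same order of levels. The calculation opens with a reaction energy of -27.8 kcal/mol at B3LYP-D3(BJ)/def2-SVP in the gas phase, in electronic energy, between the separate, relaxed molecules of the two sides. The first single point yields a reaction energy of -34.4 kcal/mol at M06-2X/6-31G(d)//B3LYP-D3(BJ)/def2-SVP in the gas phase, in electronic energy, between the separate, relaxed molecules of the two sides. The second comes to a reaction energy of -27.3 kcal/mol at M06-2X/def2-TZVP//B3LYP-D3(BJ)/def2-SVP in the gas phase, in electronic energy, between the separate, relaxed molecules of the two sides. The third brings a reaction energy of -33.4 kcal/mol at ωB97X-D/def2-SVP//B3LYP-D3(BJ)/def2-SVP in the gas phase, in electronic energy, between the separate, relaxed molecules of the two sides. The fourth yields a reaction energy of -25.6 kcal/mol at ωB97X-D/6-311+G(d,p)//B3LYP-D3(BJ)/def2-SVP in the gas phase, in electronic energy, between the separate, relaxed molecules of the two sides. The fifth comes to a reaction energy of -24.6 kcal/mol at ωB97X-D/def2-TZVP//B3LYP-D3(BJ)/def2-SVP in the gas phase, in electronic energy, between the separate, relaxed molecules of the two sides.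

That leaves the shifts of the barrier, taken once more level by level. To begin, set against B3LYP-D3(BJ)/def2-SVP, M06-2X/6-31G(d)//B3LYP-D3(BJ)/def2-SVP raises the barrier, counted from the separated molecules, by 1.2 kcal/mol; both barriers are in electronic energy in the gas phase. Next, set against B3LYP-D3(BJ)/def2-SVP, M06-2X/def2-TZVP//B3LYP-D3(BJ)/def2-SVP raises the barrier, counted from the separated molecules, by 6.7 kcal/mol; both barriers are in electronic energy in the gas phase. Then, set against B3LYP-D3(BJ)/def2-SVP, ωB97X-D/def2-SVP//B3LYP-D3(BJ)/def2-SVP raises the barrier, counted from the separated molecules, by 3.9 kcal/mol; both barriers are in electronic energy in the gas phase. After that, set against B3LYP-D3(BJ)/def2-SVP, ωB97X-D/6-311+G(d,p)//B3LYP-D3(BJ)/def2-SVP raises the barrier, counted from the separated molecules, by 8.0 kcal/mol; both barriers are in electronic energy in the gas phase. Finally, set against B3LYP-D3(BJ)/def2-SVP, ωB97X-D/def2-TZVP//B3LYP-D3(BJ)/def2-SVP raises the barrier, counted from the separated molecules, by 9.4 kcal/mol; both barriers are in electronic energy in the gas phase.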